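Let us begin with what the forecaster had in front of it, and what it lacked. What could it see? The two structures, the bonds that change, the level of theory, the medium and the question being asked. What could it not see? Any number from the calculation. So put yourself in the same seat and read the step as drawn: `O=C(C(F)(F)F)[C:9](CCC/[CH:4]=[CH:2]/[CH:5]=[CH2:7])=[CH2:8]>>O=C(C(F)(F)F)[C@:9]12CCC[C@@H:4]1[CH:2]=[CH:5][CH2:7][CH2:8]2`.

As drawn, from left to right, this step is an intramolecular Diels-Alder reaction.

Take the labels one at a time, as you would on the board. In the reactant, C7-C5 and C2-C4 are double bonds joined by the single bond C5-C2. C8-C9 is a terminal double bond, and C9 carries the trifluoroacetyl group. A chain of three methylene groups links C9 to C4. Two bonds form, C7-C8 and C4-C9. C5-C2 rises to a double bond, while C7-C5, C2-C4 and C8-C9 each drop to a single bond. The product has a five-membered ring fused to a six-membered ring. The transition state we are asked about has a trans ring fusion. It is also s-trans at the carbonyl group, with the oxygen on the side of its bond to C9 away from the double bond C8-C9.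

How high would you put the barrier from that alone? The forecaster reasoned that the trifluoroacetyl group should lower the barrier by making the alkene strongly electron poor. It reasoned that the tether should remove much of the entropic cost of bringing the two partners together. Against this, the forecaster argued that the trans fusion should force the three-carbon chain into an awkward span. It also expected the s-trans ketone to weaken conjugation at the transition state. The forecaster judged that these four effects would combine into one figure for the barrier.

And the two new bonds? The forecaster expected them to form quite unequally. It reasoned that the end of the diene should attack the terminal carbon C8 remote from the carbonyl group, so C7-C8 should be well advanced. It expected C4-C9 to stay long because C9 was becoming a quaternary centre anchored in the tether. The forecaster concluded that the transition state should be early, with one bond partly formed and the other barely begun.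

Now open the calculation, and fix the convention for its energies. Barriers are counted from the reactant at its lowest located minimum; unless something else is named they are given in free energy (harmonic, 1 atm), in the gas phase, at ωB97M-V/def2-TZVP//B3LYP-D3(BJ)/def2-SVP.

How high is the climb, then? The calculation gives a barrier of 28.4 kcal/mol in free energy (harmonic, 1 atm) above the reactant at its lowest located minimum at ωB97M-V/def2-TZVP//B3LYP-D3(BJ)/def2-SVP in the gas phase. The blind forecast of 26.0 kcal/mol for the barrier in free energy (harmonic, 1 atm) above the reactant at its lowest located minimum at ωB97M-V/def2-TZVP//B3LYP-D3(BJ)/def2-SVP in the gas phase was 2.4 kcal/mol too low.

You will also want the overall energy of the step, from one side of your drawing to the other. Here it comes to a reaction energy of -24.6 kcal/mol in free energy (harmonic, 1 atm) between the separate, relaxed molecules of the two sides at ωB97M-V/def2-TZVP//B3LYP-D3(BJ)/def2-SVP in the gas phase.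

Next, go to the saddle point and measure the gaps between the reacting carbons. The optimised structure has a C7-C8 distance of 2.16 Å at the transition state. The forecast of 2.15 Å for C7-C8 was 0.01 Å too short, which counts as a hit.

What about the bond that closes the five-membered ring? The same structure shows a C4-C9 distance of 2.39 Å. The forecast of 2.60 Å for C4-C9 was 0.21 Å too long.

For a yardstick, look at where the two bonds finish: the path ends with a C7-C8 distance of 1.55 Å at the product end of the path and a C4-C9 distance of 1.54 Å.

Distances are one way of following a bond, and bond orders are another. Bond orders are Wiberg bond orders in the IAO basis and charges are IAO charges, at B3LYP-D3(BJ)/def2-SVP.

What do you find at the saddle point? The two new bonds appear as C7-C8 with a bond order of 0.43 at the transition state and C4-C9 with a bond order of 0.22. Along the old diene chain the calculation has C5-C2 with a bond order of 1.36, C7-C5 with a bond order of 1.48 and C2-C4 with a bond order of 1.53. At the alkene you read C8-C9 with a bond order of 1.43.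

How far have the new bonds come? C7-C8 has made 43% of its change in bond order, and C4-C9 has made 23% of its change in bond order. The two forming bonds have made 33% of their change in bond order on average, and the structure has a synchronicity of 0.69 at the transition state. The path has a single stage. The blind forecast that the transition state would be early holds: the transition state is early.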